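`[CH:4]#[N+:7][CH2-:2].C[C:9]#[C:6]c1ccccc1Cl`

Two bonds have to be made, C4-C9 and C2-C6, and none is drawn as breaking: `[CH:4]#[N+:7][CH2-:2].C[C:9]#[C:6]c1ccccc1Cl>>C[C:9]1=[C:6](c2ccccc2Cl)[CH2:2][N:7]=[CH:4]1`. A sceptic reads such a drawing atom by atom and takes nothing else on trust.

The step drawn here, read from left to right, is a 1,3-dipolar cycloaddition of a nitrile ylide to an alkyne.

Start on the left. The nitrile ylide `[CH:4]#[N+:7][CH2-:2]` is a chain of three heavy atoms: C4, N7 and C2. C4 carries one hydrogen and is triple-bonded to N7, which bears the formal positive charge. C2 is the methylene end and bears the formal negative charge. The alkyne `C[C:9]#[C:6]c1ccccc1Cl` holds C9 and C6 in a triple bond. C9 carries the methyl group, and C6 carries the chlorophenyl ring, with its chlorine on the ring carbon next to the point of attachment.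

Now the right side. The drawn product `C[C:9]1=[C:6](c2ccccc2Cl)[CH2:2][N:7]=[CH:4]1` holds a five-membered ring. Walk round it: C4, C9, C6, C2, N7, and back to C4. The methyl group stays on C9 and the chlorophenyl ring stays on C6. C9-C6, triple on the left, is drawn double on the right. C4 and N7, triple-bonded on the left, are double-bonded on the right. C2 keeps both of its hydrogens, no hydrogen moves anywhere, and the formal charges of the left side are gone.

That much is drawing. Numbers need their terms stated. Bond orders are Wiberg bond orders in the IAO basis. The setting, unless another is named: electronic energy, B3LYP-D3(BJ)/def2-SVP, the gas phase; a barrier is measured from the complex of the two partners.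

How far apart do C4 and C9, and C2 and C6, stand near the start of the stretch in which the bonds change? The point at 2% of the stretch of the path in which the bonds change has an electronic energy at B3LYP-D3(BJ)/def2-SVP in the gas phase of 7.8 kcal/mol above the complex of the two partners, with 2.64 Å for C4-C9 (bond order 0.07), 2.79 Å for C2-C6 (0.05).

Along the path the bonds change in one stage.

Where does the transition state lie? The transition state comes at 27% of the stretch of the path in which the bonds change.

And is that early or late, and by what measure? Early or late is judged here by the bond orders: on average the two forming bonds have come 20% of their way at the transition state (early under 40%, late over 60%), which makes it early; the place on the way, in per cent of the stretch, is a second measure.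

How high is the climb to it? The calculation gives a barrier above the complex of the two partners, in electronic energy at B3LYP-D3(BJ)/def2-SVP in the gas phase that comes to 11.9 kcal/mol. Beside it stands a barrier above the complex of the two partners, in electronic energy at ωB97M-V/def2-TZVP//B3LYP-D3(BJ)/def2-SVP in the gas phase that comes to 13.4 kcal/mol.

What do C4-C9 and C2-C6 look like at that height? The point at 27% of the stretch of the path in which the bonds change has an electronic energy at B3LYP-D3(BJ)/def2-SVP in the gas phase of 11.9 kcal/mol above the complex of the two partners, with 2.32 Å for C4-C9 (bond order 0.26), 2.55 Å for C2-C6 (0.17).

The path goes on beyond the point at 27% of that stretch: the energy there is still 95.1 kcal/mol above the minimum at the product end of the path. The step as a whole carries a reaction energy between the minima at the two ends of the path, in electronic energy at B3LYP-D3(BJ)/def2-SVP in the gas phase that comes to -83.2 kcal/mol.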